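In `C[C:8](=O)[C@@:3]1(C)[CH:5]=[CH:7][CH:2]=[CH:9]1>>C[C:8](=O)[C@@H:5]1[C:3](C)=[CH:9][CH:2]=[CH:7]1` one bond has to be made, C8-C5, and one has to be broken, C8-C3. As drawn, from left to right, this step is a [1,5]-sigmatropic shift of an acyl group around a cyclopentadiene ring.

What is the reactant? It is a five-membered carbon ring, with C3, C5, C7, C2 and C9 joined in that sequence and C9 closing back onto C3. C3 is the one saturated ring atom, and it carries two groups: a methyl group and an acetyl group, attached through its carbonyl carbon C8. The other four ring atoms each carry one hydrogen. They form two double bonds, C5-C7 and C2-C9, with the single bond C7-C2 between them.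

Where does the acetyl group go? C5 is a ring neighbour of C3, and the two atoms stay ring neighbours on both sides of the arrow, so the group ends up one ring position along. The acetyl group itself is the same on both sides: C8 keeps its methyl group and its oxygen. Reactant and product are isomers.

What becomes of the double bonds? C5-C7 drops to a single bond, and C2-C9 drops to a single bond. C3-C9 rises to a double bond, and C7-C2 rises to a double bond.

What does each reacting atom bear in the product? C5 is now the saturated ring atom and bears the acetyl group and its hydrogen. C3 now bears the methyl group alone. C5 in the product is drawn as a stereocentre; C3 in the reactant is not one, and has a stereo mark only because the labels tell its two identical ring branches apart.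

Geometries from B3LYP-D3(BJ)/def2-SVP; on them electronic energies in the gas phase, barriers from the reactant at its lowest located minimum. Between B3LYP/def2-SVP and B3LYP-D3(BJ)/def2-SVP this step's barrier moves by +0.4 kcal/mol: from 18.7 kcal/mol to 19.1 kcal/mol. Of its class 60 steps are computed alike: for them that move has a median of +0.3 kcal/mol, and eight of ten lie between -0.4 kcal/mol and +1.2 kcal/mol: this step lies inside that span. The class's median move, +0.3 kcal/mol, is small: what counts on a next step of this class computed alike is the allowance: the barrier at B3LYP/def2-SVP with the median added came within 0.9 kcal/mol of the barrier at B3LYP-D3(BJ)/def2-SVP in eight of ten or more of these steps. Tried on this step: 19.0 kcal/mol expected, 19.1 kcal/mol found at B3LYP-D3(BJ)/def2-SVP: off by 0.1 kcal/mol, inside the allowance.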